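Note to self, start from the drawing: `C[CH3:6].O=[C:9](O)[NH2:1]>>C[CH2:6][C:9](=O)O.[NH3:1]`. C6 is a carbon of ethane, with a methyl group beside it and H6 among its three hydrogens. C9 is the carbonyl carbon of carbamic acid and carries three groups: the doubly bonded oxygen, a hydroxyl group and the amino group, whose nitrogen is N1. The bonds that change in this step: a carbon-carbon bond forms, a hydrogen-nitrogen bond forms, a carbon-hydrogen bond breaks and a carbon-nitrogen bond breaks; the members of its class, steps that start from two molecules, drawn from a public data set and recomputed here, share this pattern. The sorting looks at the changing bonds and at which of them share an atom, at nothing beyond in the molecules; the members hold up to 10 non-hydrogen atoms.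

Now the step by its labels. Ethane's two carbons are equivalent as drawn, and the label C6 marks one of them. N1 bears two hydrogens and is joined to C9 by a single bond. All four species are neutral as drawn. On the ethane side C6-H6 breaks, and on the carbamic acid side C9-N1 breaks. H6 goes to N1, where H6-N1 is a new bond, and C9 goes to C6, where C6-C9 is a new bond. The two molecules swap partners across these four atoms: at the saddle point C6, H6, N1 and C9 form a ring of four atoms. New in the products are the chain of three carbons in propanoic acid, with C6 in its middle now bearing C9 as a carboxylic acid carbon, and ammonia, where N1 bears three hydrogens.

Measured from the separated molecules, the two barriers share one level, B3LYP-D3(BJ)/def2-SVP in the gas phase, which also gave geometries and harmonic frequencies; in this class two molecules meet at the saddle point. The energy that vibrations keep at absolute zero, the zero-point energy, differs between starting point and saddle point: that difference is added to the electronic barrier. With zero-point energy the barrier of this step reads 79.3 kcal/mol, in electronic energy 81.6 kcal/mol: they differ by the correction, -2.3 kcal/mol. 130 steps of the class are counted: their median correction is -1.6 kcal/mol, and four of five run from -2.6 kcal/mol to -0.4 kcal/mol; this step's correction lies inside that range. A margin of 1.2 kcal/mol around the electronic barrier less 1.6 kcal/mol took in at least four in five of these steps: keep it for a further step. Applied here the rule yields 80.0 kcal/mol, the calculation 79.3 kcal/mol; that leaves 0.7 kcal/mol, which is inside the margin.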